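A: The forecaster met this reaction: `C[C@@](C#Cc1ccc2nccc(-c3cn[nH]c3)c2c1)(c1nccs1)[OH:2].CC(C)[C:9](=O)[n+:5]1ccc(N2CCCC2)cc1.CC(=O)[O-:6]>>CC(C)[C:9](=O)[O:2][C@](C)(C#Cc1ccc2nccc(-c3cn[nH]c3)c2c1)c1nccs1.CC(=O)[OH:6].c1c[n:5]ccc1N1CCCC1`

A: The forecaster pictured the acetate tight against the isobutyryl pyrrolidinopyridinium in the gas phase. It reasoned that the acetate would be a very strong base there.

B: What should that do to the proton?

A: The forecaster expected proton transfer to run ahead of carbon-oxygen bond formation. The forecaster argued that the alkynyl and thiazolyl groups on the carbinol carbon would acidify the alcohol somewhat. It concluded that H2 should sit closer to O6 than to O2.

B: And the attacking oxygen?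

A: The forecaster judged that the tertiary carbinol carbon and the branched isobutyryl group would hinder approach to C9. It also expected the pyrrolidino group to make the cation less electrophilic than a simple acyl pyridinium. It expected O2-C9 at the saddle point to be long beside a finished ester bond. It expected that bond to be substantially formed as well.

B: What would the barrier have to pay for?

A: The forecaster reasoned that the barrier would have to pay for reorganising the ion pair and for partly disrupting the charge attraction. It argued that an alkoxide-like oxygen would be highly nucleophilic toward a cationic acyl group. It expected the charges to vanish as the reaction proceeded.

B: What did it have to go on?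

A: The forecaster had the drawings, the changing bonds, the method and what was asked, and no number.

B: Which bonds are those?

A: O2-C9 and H2-O6 form, while C9-N5 and O2-H2 break.

B: Now the calculation.

A: What happens here is an acyl transfer from an acyl pyridinium ion to an alcohol, with a carboxylate taking the proton. A neural network potential named OrbMol v2 provided energies and geometries. The potential imitates ωB97M-V/def2-TZVPD. A small network taught on similar steps at the potential's target DFT level corrected each electronic energy. The measure is gas-phase electronic energy, from the reactant-side minimum; at the reactant end the molecules lie together as a single complex.

B: How high does the barrier lie?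

A: The computation gives a 12.6 kcal/mol barrier. The blind guess of 14.0 kcal/mol for the barrier lies 1.4 kcal/mol over the calculated value. Next comes a reaction energy of -15.7 kcal/mol, between the path's two minima, with the products together as one complex. One conformer and arrangement of the partners was followed, and a lower one is not ruled out.

B: And the bonds at the saddle point?

A: The bond orders are of Wiberg's kind, by GFN2-xTB. The reactants have C9-N5 of length 1.47 Å at the path's start, and the saddle point has C9-N5 measuring 1.54 Å in the transition state. That same picture carries a C9-N5 bond order of 0.81. For the proton's old bond, the reactants have an O2-H2 distance of 1.00 Å at the reactant end. The saddle point shows an O2-H2 length of 1.39 Å at the transition state and an O2-H2 bond order of 0.21.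

B: What about the new bond to C9?

A: The ester carries O2-C9 at 1.35 Å in the path's last minimum, and the saddle point has O2-C9 at 1.94 Å in the transition state. The guess of 1.75 Å for O2-C9 is 0.19 Å shorter than the calculated value. The saddle point also shows an O2-C9 bond order of 0.35.

B: And the proton at O6?

A: The acetic acid product has H2-O6 measuring 1.03 Å at the path's end. The saddle point shows an H2-O6 bond order of 0.61 at the transition state and H2-O6 measuring 1.08 Å at the saddle point. The forecast of 1.10 Å for H2-O6 is 0.02 Å longer than the calculated value. The electronic energies hold no zero-point energy, while a hydrogen moves in this step. The drawing leaves out a hydrogen bond from the former H2 to N5, present at the end. Not drawn is a hydrogen bond at the start and at the transition state, from a hydrogen on nitrogen of the substrate that stays on its atom to a carboxylate oxygen of the acetate (two bonds from O6). The path ends with the pyridine off the carbon, and a shallow adduct in between cannot be ruled out at the reference level.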